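The aryl ring with its acetyl group sits right on a reacting carbon in this reaction: `CC(=O)c1ccc([C@H:1]2[CH2:8][CH:6]=[N:3]2)cc1>>CC(=O)c1ccc(/[CH:1]=[N:3]\[CH:6]=[CH2:8])cc1`. That carbon is C1, which also carries one hydrogen and is the one stereocentre of the starting material. The acetyl group stands para to C1 on the aryl ring, and it appears unchanged on the right-hand side.

The starting material has a four-membered ring of three carbons and one nitrogen. Going round that ring from C1, you meet the methylene carbon C8, then C6, which holds one hydrogen and is double-bonded to N3, and N3 is bonded back to C1. So the aryl group is attached next to the ring nitrogen, and the methylene group lies between C1 and the carbon of the ring double bond.

On the right, the aryl ring is the only ring left. An open chain runs from the aryl-bearing carbon C1 through N3 to C6 and on to C8, which is now a methylene end. C1 is double-bonded to N3, N3 is singly bonded to C6, and C6 is double-bonded to C8. The product has no stereocentre.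

Set the two drawings side by side and the bookkeeping is short. One molecule goes in and one comes out, with no reagent on either side. No hydrogen changes its carbon: C1 and C6 keep one each, and C8 keeps two. No bond forms between atoms that were unconnected. The ring opens at one place, and the double bond of the ring ends up relocated in the chain. How high is the pass between these two structures?

Energies are electronic, at B3LYP-D3(BJ)/def2-SVP; the barrier is counted from the minimum at the reactant end of the path; each number in a solvent rests on single points at the gas-phase geometries and is set against the gas phase; 0.5 kcal/mol or less counts as about the same. The calculation gives a barrier of 34.1 kcal/mol in the gas phase. In the conductor-like model acetonitrile lowers the barrier by 0.1 kcal/mol and toluene leaves it unchanged to the tenth of a kcal/mol: both count as about the same as in the gas phase. In SMD acetonitrile raises the barrier by 1.0 kcal/mol and toluene raises it by 1.0 kcal/mol. For acetonitrile SMD leaves the barrier 1.1 kcal/mol above the conductor-like model's, the larger of the two gaps between the models. Charges are IAO charges. The labelled atoms are the aryl-bearing ring carbon C1, the ring methylene carbon C8, the ring carbon C6 and the ring nitrogen N3; C8-C1 breaks, C8-C6 rises to a double bond, N3-C1 rises to a double bond and C6-N3 drops to a single bond. The labelled atoms bear about as much charge, whatever its sign, at the transition state as at the reactant end of the path. Take 100 steps computed alike whose labelled atoms bear about as much charge, signs aside, at the transition state: acetonitrile in the conductor-like model lowers the barrier in 48 of them, leaves it about the same in 35 and raises it in 17; this step is among the 35 with about the same barrier; in SMD acetonitrile raises this step's barrier.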